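`CC[N+:7](=[CH2:1])[O-:5].FC(F)(F)[CH:6]=[CH2:9]`

I start with the groups on the reacting atoms. C1 is a methylene end, double-bonded to N7. N7 carries the ethyl group and O5, and O5 bears the formal negative charge. On the other partner, C6 carries the trifluoromethyl group and C9 is a methylene end. I write the step down: `CC[N+:7](=[CH2:1])[O-:5].FC(F)(F)[CH:6]=[CH2:9]>>CC[N:7]1[CH2:1][C@@H:6](C(F)(F)F)[CH2:9][O:5]1`.

As drawn, from left to right, this step is a 1,3-dipolar cycloaddition of a nitrone to an alkene.

Two bonds form, C1-C6 and O5-C9. C1-N7 drops to a single bond. C6-C9 drops to a single bond. The product holds a ring of five atoms: N7, C1, C6, C9 and O5.

What should the structures promise? The forecaster reasoned that the trifluoromethyl group would make the alkene a good partner for the nitrone. It expected a barrier lowered against that of an unactivated alkene. The forecaster reasoned that the group could not stabilise charge by conjugation. The activation should then stay moderate. The forecaster judged that turning two pi bonds into two sigma bonds would release much energy. It expected little penalty from closing the ring. A weakened pi bond in the alkene should add somewhat to the release.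

Now I need energies. Here the level is ωB97M-V/def2-TZVP//B3LYP-D3(BJ)/def2-SVP in the gas phase, energies are told in electronic energy and a barrier is measured from the separated molecules, save where something else is named.

I begin with the bare electronic energy of the exo saddle point. The calculation gives a barrier that comes to 9.5 kcal/mol above the separated molecules, in electronic energy at ωB97M-V/def2-TZVP//B3LYP-D3(BJ)/def2-SVP in the gas phase. On the barrier, the blind forecast of 14.0 kcal/mol for the barrier in electronic energy above the separated molecules at ωB97M-V/def2-TZVP//B3LYP-D3(BJ)/def2-SVP in the gas phase was 4.5 kcal/mol too high.

I go on through the kinds of energy. Zero-point energy brings a barrier that comes to 11.0 kcal/mol above the separated molecules, in electronic energy with zero-point energy at ωB97M-V/def2-TZVP//B3LYP-D3(BJ)/def2-SVP in the gas phase. Enthalpy comes next, with a barrier that comes to 10.3 kcal/mol above the separated molecules, in enthalpy at ωB97M-V/def2-TZVP//B3LYP-D3(BJ)/def2-SVP in the gas phase.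

The free energy of activation is the difference in Gibbs free energy between the saddle point and the starting state, the quantity that enters the rate of a step. The harmonic treatment yields a barrier that comes to 23.9 kcal/mol above the separated molecules, in free energy (harmonic, 1 atm) at ωB97M-V/def2-TZVP//B3LYP-D3(BJ)/def2-SVP in the gas phase. Treating the low modes after Grimme, I have a barrier that comes to 24.4 kcal/mol above the separated molecules, in free energy (low modes after Grimme, 1 atm) at ωB97M-V/def2-TZVP//B3LYP-D3(BJ)/def2-SVP in the gas phase.

The standard state is the last thing I change. For the harmonic treatment I now write a barrier that comes to 22.0 kcal/mol above the separated molecules, in free energy (harmonic, 1 M) at ωB97M-V/def2-TZVP//B3LYP-D3(BJ)/def2-SVP in the gas phase. With the Grimme treatment I write a barrier that comes to 22.5 kcal/mol above the separated molecules, in free energy (low modes after Grimme, 1 M) at ωB97M-V/def2-TZVP//B3LYP-D3(BJ)/def2-SVP in the gas phase.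

Now the starting point. So far I have counted from the separated molecules. The two partners also form a complex at the reactant end of the path. From that complex I count a barrier that comes to 13.9 kcal/mol above the complex of the two partners, in electronic energy at ωB97M-V/def2-TZVP//B3LYP-D3(BJ)/def2-SVP in the gas phase. In free energy I count a barrier that comes to 17.1 kcal/mol above the complex of the two partners, in free energy (harmonic, 1 M) at ωB97M-V/def2-TZVP//B3LYP-D3(BJ)/def2-SVP in the gas phase.

Next comes the gap between the two zeros themselves. Counted from the complex of the two partners the barrier in electronic energy at B3LYP-D3(BJ)/def2-SVP in the gas phase is 6.5 kcal/mol higher than counted from the separated molecules. Keep basis-set superposition in mind: with a double-zeta basis, partners that sit close use each other's basis functions, so the complex and the saddle point both come out a few kcal/mol too low relative to the separated molecules.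

Where does the step lead? The blind forecast of -30.0 kcal/mol for the reaction energy in electronic energy between the separate, relaxed molecules of the two sides at ωB97M-V/def2-TZVP//B3LYP-D3(BJ)/def2-SVP in the gas phase was 6.1 kcal/mol too high. The calculation finds a reaction energy of -36.1 kcal/mol between the separate, relaxed molecules of the two sides, in electronic energy at ωB97M-V/def2-TZVP//B3LYP-D3(BJ)/def2-SVP in the gas phase. The path itself ends with a reaction energy of -31.2 kcal/mol between the minima at the two ends of the path, in electronic energy at ωB97M-V/def2-TZVP//B3LYP-D3(BJ)/def2-SVP in the gas phase. I also note a reaction energy of -25.9 kcal/mol between the minima at the two ends of the path, in electronic energy at B3LYP-D3(BJ)/def2-SVP in the gas phase.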